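The step as drawn: `[Pd+:6]<-1(<-[CH:1](C(=O)OC)=[CH2:5]1)(<-[P:4](C)(C)C)([c:3]1cc2cc(CCCC)nn2c(c1)Cn1c(cc(C(=O)O)n1)C)<-[P:2](C)(C)C>>[Pd+:6]1(<-[P:4](C)(C)C)(<-[P:2](C)(C)C)<-[c:3]2([CH2:5][C@@H:1]1C(OC)=O)cc(n1c(c2)cc(n1)CCCC)Cn1c(C)cc(C(=O)O)n1`. Walk in from the far end. A five-membered ring with adjacent nitrogens carries a carboxylic acid and a methyl group, and one of those nitrogens is bonded to a methylene. That methylene sits on the six-membered ring of a fused pair, and the five-membered partner of that pair holds adjacent nitrogens and a butyl chain. C3, in the six-membered ring, is bonded to Pd6, and now we have reached the metal. The alkene on Pd6 joins C1 and C5, with a methyl ester on C1, while C5 bears only hydrogens. At the start Pd6 carries two trimethylphosphine ligands. Energies and coordinates are those of OrbMol v2, a neural network potential. The whole holds a single positive charge, with no counterion. What happens here is an insertion of an alkene into a bond between cationic palladium and an aryl carbon. As drawn, C3-C5 forms, Pd6-C5 breaks and Pd6-C3 loosens. On Pd6, C3 lies opposite P2 at the start and C1 opposite P4 at the end; forms with the ligands rearranged were left out. The alkene starts near the plane of the other ligands, so no turn from an upright form is in the barrier. In the end drawing, C5 is a methylene joining C3 and C1, and C1 holds Pd6, the ester and one hydrogen. The acid, the methyl group and the butyl chain appear unchanged. C3 stays on Pd6 at the end in a looser hold, drawn as an arrow.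

The forecaster saw the structures, the type of step, the method and a remark on the start, and no number. The forecaster took the barrier to be mainly the cost of bringing C3 up to C5 while the metal's hold on the alkene turned into a single bond at C1. The ester, it reasoned, steered the aryl to the unsubstituted C5 and left C1 as a metal-bound alkyl carbon stabilised by the carbonyl. The electron-rich fused aryl, using its pi system at the saddle point, seemed ready to migrate, and the electron-poor alkene seemed a good acceptor on a cationic centre, which together pulled the barrier down. The forecaster judged that the strong phosphine donors and the crowding in the plane then held the barrier at a moderate height. It reasoned that the loose contact between C3 and the metal was a partial repayment that cost some aromatic character, yet it judged that trading a pi bond for a carbon-carbon sigma bond remained clearly downhill. For the saddle point, the forecaster pictured an ordinary aryl migration, with the aryl bridged between the metal and C5 and Pd6-C3 only modestly stretched.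

Now for what came out. OrbMol v2 approximates ωB97M-V/def2-TZVPD, and a small network trained at this level on similar steps corrected the electronic energies. Energies first. The zero is the starting form, in gas-phase electronic energy, where nothing else is named. The step has a 4.6 kcal/mol barrier in electronic energy. One starting conformer lies behind the barrier. The guess for the barrier in electronic energy, 16.0 kcal/mol, lay 11.4 kcal/mol too high. Alongside it stands 4.5 kcal/mol as the free energy of activation at 298 K and one atmosphere (low modes treated after Grimme). The correction enters the electronic energy only, and the thermal terms are the potential's own. How far downhill does the step run? The end lies 25.3 kcal/mol below the start in electronic energy. In free energy at 298 K, the end minus the start is -23.6 kcal/mol. For end minus start in electronic energy the forecast came to -13.0 kcal/mol, 12.3 kcal/mol too high.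

How far do the atoms travel? C3-C5 runs from 2.63 Å at the outset to 2.07 Å at the top and to 1.52 Å at the finish. For C3-C5 at the saddle the guess came to 2.03 Å, 0.04 Å too short. And the metal's grip on the aryl carbon? At the outset Pd6-C3 is 2.05 Å, at the top 2.15 Å. On Pd6-C3 in the transition state the forecaster gave 2.13 Å, which is 0.02 Å too short. What happens on the alkene side? Pd6-C5 runs from 2.40 Å at the outset to 2.34 Å at the top and to 2.76 Å at the finish. Pd6-C1 is 2.15 Å at the top and 2.09 Å at the finish. C1-C5 is 1.35 Å at the outset, 1.41 Å at the top and 1.52 Å at the finish. And the phosphines? At the outset Pd6-P2 is 2.41 Å, at the top 2.33 Å, at the finish 2.28 Å. Pd6-P4 passes from 2.31 Å at the outset to 2.34 Å at the top and to 2.41 Å at the finish. The other steps of the cycle were left out.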